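`CN(C)C(=O)C[C:1]1([F:7])[N:2]=[N:4]1>>CN(C)C(=O)C[C:1][F:7].[N:2]#[N:4]`

`CC(=O)OCC[C:1]1(F)[N:2]=[N:4]1>>CC(=O)OCC[C:1]F.[N:2]#[N:4]`

The two reactions shown share their class: either one, taken from left to right as drawn, is a loss of dinitrogen from a diazirine to a carbene.

The dimethylcarbamoyl member and the acetoxymethyl member differ in a single group: the methylene carbon of the side chain bears a dimethylcarbamoyl group in the one and an acetoxymethyl group in the other. Each left-hand side is one molecule, a three-membered ring of one carbon and two nitrogens, and the ring carbon also bears fluorine and the side chain. That ring carbon is C1; the ring nitrogens are N2 and N4. Each right-hand side is two molecules: a carbene, with C1 as the carbene carbon bonded to fluorine and the side chain, and dinitrogen, made up of N2 and N4. In both members C1-N2 and C1-N4 break. N2-N4 is a double bond on the left and a triple bond on the right. The methylene carbon is bonded to C1, so it stands next to an atom whose bonds change. The changed group stands one atom beyond it, with that methylene between the group and C1, on both sides of each reaction. In the dimethylcarbamoyl member the atom bonded to the methylene is a carbonyl carbon; in the acetoxymethyl member it is a second methylene carbon, which bears the ester oxygen.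

A difference of 1.0 kcal/mol or less is too close to call; above that, the lower reaction energy is the more negative or less positive one; only the medium changes; the reaction energies stay electronic and at B3LYP-D3(BJ)/def2-SVP; the same structures, those optimised in the gas phase, are used in both media; one definition serves both members: right-hand side less left-hand side, taken between the separate, relaxed molecules of the two sides.

In the gas phase the dimethylcarbamoyl member shows a reaction energy of 13.1 kcal/mol, the acetoxymethyl member one of 14.9 kcal/mol; the dimethylcarbamoyl member's reaction energy is the lower of the two, by 1.8 kcal/mol.

In a conductor-like polarizable continuum model of toluene, 12.3 kcal/mol is computed as the reaction energy of the dimethylcarbamoyl member, 14.0 kcal/mol as that of the acetoxymethyl member: a difference of 1.7 kcal/mol, and the dimethylcarbamoyl member lies lower.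

The acetoxymethyl member's reaction energy less the dimethylcarbamoyl member's equals the energy of an exchange on paper, in which the acetoxymethyl member's reaction runs forwards and the dimethylcarbamoyl member's backwards.

Putting the conductor-like model of toluene in place of the gas phase shifts the dimethylcarbamoyl member's reaction energy by -0.8 kcal/mol and the acetoxymethyl member's by -0.9 kcal/mol; the difference between the two changes by 0.1 kcal/mol, from +1.8 kcal/mol to +1.7 kcal/mol.

For this class the count runs over 75 pairs, which draw on 57 reactions: signs aside, the median is 0.9 kcal/mol for a reaction energy's shift and 0.1 kcal/mol for a difference's change, and 0.3 kcal/mol bounds the change in eight pairs out of ten; of 55 pairs with a lower member in the gas phase, that member is still the lower in the conductor-like model of toluene in 54, the other one in none, and the call is too close in 1; this pair was itself counted.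

On a further pair from this class, the difference in the conductor-like model of toluene can be put equal to the one in the gas phase, a rule that is off by 0.3 kcal/mol or less eight times out of ten; of the 55 ranked pairs the ranking survives in 54; single reaction energies are shifted at least twice as much, 0.9 kcal/mol against 0.1 kcal/mol in the median; whether the continuum model is right in itself, these counts do not say.

This pair's own difference changes by 0.1 kcal/mol between the two settings, within the rule's 0.3 kcal/mol; the ranking is the same both times: the dimethylcarbamoyl member lies lower in the gas phase and in the conductor-like model of toluene.

How often such an estimate holds was counted on some computed cases of the class; for further cases it may hold less often.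

On the same geometries the more reliable ωB97M-V/def2-TZVP gives gas-phase reaction energies of +6.9 kcal/mol for the dimethylcarbamoyl member and +8.0 kcal/mol for the acetoxymethyl member.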